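Which bonds change in the step drawn here, between which labelled atoms, and what barrier does the calculation give for it?

Beside the reacting atoms, the drawing `C[C:3]1=[C:2](c2ccc(Br)cc2)[O:10][C:4](=[O:8])[C:9]1=[O:5]>>C[C:3]([C:2](c1ccc(Br)cc1)=[O:10])=[C:9]=[O:5].[C-:4]#[O+:8]` carries a methyl group on C3 and a para-bromophenyl group on C2.

As drawn, from left to right, this step is a loss of carbon monoxide from a furan-2,3-dione to an alpha-oxoketene.

The reactant holds a five-membered ring of C3, C2, O10, C4 and C9, with O10 as its one ring oxygen. C2 and C3 share the ring's carbon-carbon double bond, O10 links C2 to C4, and C4 and C9 are neighbouring carbonyl carbons, C4 bearing O8 and C9 bearing O5. Two bonds break: O10-C4 and C4-C9. These are the two ring bonds of C4, and O8 is its one remaining partner. C4-O8, drawn double in the reactant, is drawn triple in the carbon monoxide, with a formal negative charge on C4 and a formal positive charge on O8. O10-C2 rises to a double bond, and C2 becomes a ketone carbon bearing the para-bromophenyl group. C3-C2 drops to a single bond. C9-C3 rises to a double bond. In the ketene, C9 has two neighbours, C3 and O5, and is joined to each by a double bond.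

The geometries are those optimised in the gas phase, and a solvent model enters by single-point energies on them; one level serves throughout, B3LYP-D3(BJ)/def2-SVP, and the energies are electronic; each barrier stands above the reactant at its lowest located minimum.

For this step a barrier of 35.6 kcal/mol in the gas phase stands beside one of 37.3 kcal/mol in a conductor-like polarizable continuum model of toluene; that makes a shift of +1.7 kcal/mol.

Looking at all 368 counted steps of this class, a median shift of +1.7 kcal/mol is found, and a span of +0.9 kcal/mol to +2.0 kcal/mol for eight of ten; this step is one of the counted; it lies within that span.

As for a further step of this class, add 1.7 kcal/mol to its barrier in the gas phase to estimate the one in the conductor-like model of toluene, in most cases within 0.8 kcal/mol, the span's greatest distance from the median; that margin is on the change of medium alone.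

For the step at hand, 35.6 kcal/mol plus 1.7 kcal/mol gives 37.3 kcal/mol, the very value computed in the conductor-like model of toluene, to the tenth; the barrier in the gas phase, left as it is, lies 1.7 kcal/mol from the value computed in the conductor-like model of toluene.

How often such an estimate holds was counted on some computed cases of the class; for further cases it may hold less often.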